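`C/[CH:3]=[CH:2]/OC(F)(F)F.CC(C)[C:5](=[O:6])[O:4][OH:9]>>C[C@@H:3]1[C@@H:2](OC(F)(F)F)[O:9]1.CC(C)[C:5]([OH:6])=[O:4]`

`CS(=O)(=O)/[CH:2]=[CH:3]/C.CC(C)[C:5](=[O:6])[O:4][OH:9]>>CS(=O)(=O)[C@H:2]1[C@H:3](C)[O:9]1.CC(C)[C:5]([OH:6])=[O:4]`

Read from left to right, both reactions drawn here are of one class: each is an epoxidation of an alkene by a peracid (the Prilezhaev reaction).

One group is swapped between the two structures: the trifluoromethoxy member has a trifluoromethoxy group on C2, and the methylsulfonyl member has a methylsulfonyl group on that carbon. In the trifluoromethoxy member the group is tied to C2 through its oxygen; in the methylsulfonyl member it is tied through its sulfur. The rest of the drawing is shared. The alkene carbons are C2 and C3, and C3 carries a methyl group. The oxidant in both is the same peracid: an isopropyl group sits on the carbonyl carbon C5, which holds the carbonyl oxygen O6 and the peroxy oxygen O4, and O4 is joined to O9, which bears H9.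

O9 is the atom handed to the alkene. C3-O9 and C2-O9 form, closing a three-membered ring of C2, C3 and O9, and C3-C2 drops to a single bond. On the peracid, O9-O4 and O9-H9 break and H9-O6 forms. C5-O6 drops to a single bond and O4-C5 rises to a double bond, which puts the carbonyl on O4. The swapped group sits directly on C2, an atom that gains a bond to O9, and none of its own bonds form or break. The products are an epoxide, with that group on C2 and the methyl group on C3, and isobutyric acid, which both members give.

Each structure is the one optimised in the gas phase, and the solvent model is laid on it by a single point; either member's barrier starts from the separated molecules; no lower barrier is named where the two lie within 1.0 kcal/mol; the numbers compared are electronic energies at B3LYP-D3(BJ)/def2-SVP.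

The trifluoromethoxy member's barrier stands at 12.1 kcal/mol and the methylsulfonyl member's at 12.7 kcal/mol in the gas phase; the gap, 0.6 kcal/mol, is too close to call.

In a conductor-like polarizable continuum model of toluene the barrier is 10.9 kcal/mol for the trifluoromethoxy member and 13.2 kcal/mol for the methylsulfonyl member, a gap of 2.3 kcal/mol with the trifluoromethoxy member as the lower.

Set against the gas phase, the conductor-like model of toluene moves the trifluoromethoxy member's barrier by -1.2 kcal/mol and the methylsulfonyl member's by +0.5 kcal/mol; the methylsulfonyl member's barrier less the trifluoromethoxy member's makes a gap of +0.6 kcal/mol before the change and of +2.3 kcal/mol after, a move of 1.7 kcal/mol.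

Taking the counted pairs of the class together, 549 pairs of 402 reactions, barriers move by 0.8 kcal/mol in the median, gaps by 0.3 kcal/mol, each taken without its sign; in eight of ten pairs the gap moves by 0.7 kcal/mol at most; of the 388 pairs whose gap is called in the gas phase, the order is kept in the conductor-like model of toluene by 357, turned round by none and too close to call for 31; this pair is one of those counted.

Should a further pair of this class come up, take the gap in the gas phase as the estimate of the gap in the conductor-like model of toluene, usually to within 0.7 kcal/mol; a single barrier is another matter: its median move, 0.8 kcal/mol, is at least twice the gap's, 0.3 kcal/mol; what is counted is how the change of medium carries through a pair, not the error of the continuum model.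

This pair's own move of the gap, 1.7 kcal/mol, lies beyond the 0.7 kcal/mol of eight in ten; the order of the two is too close to call in the gas phase and called in the conductor-like model of toluene, with the trifluoromethoxy member the lower.

How often such an estimate holds was counted on some computed cases of the class; for further cases it may hold less often.

B3LYP-D3(BJ)/def2-SVP puts the gas-phase barriers too low. On the same geometries ωB97M-V/def2-TZVP gives gas-phase barriers of 24.5 kcal/mol for the trifluoromethoxy member and 25.5 kcal/mol for the methylsulfonyl member, though it may overshoot there.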